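`FC(F)(F)[C:6]([CH:7]=[C:3]=[O:8])=[O:10].C[Si](C)(C)C[CH:4]=[O:5]>>C[Si](C)(C)C[C@@H:4]1[O:10][C:6](C(F)(F)F)=[CH:7][C:3](=[O:8])[O:5]1`

`C[C:6](=[O:10])[CH:7]=[C:3]=[O:8].C[Si](C)(C)C[CH:4]=[O:5]>>C[Si](C)(C)C[C@H:4]1[O:10][C:6](C)=[CH:7][C:3](=[O:8])[O:5]1`

The two reactions shown share their class: either one, taken from left to right as drawn, is a [4+2] cycloaddition of an alpha-oxoketene with a carbonyl compound to a 1,3-dioxin-4-one.

The trifluoromethyl member and the methyl member share the same aldehyde: a trimethylsilylmethyl group on the carbonyl carbon C4, whose oxygen is O5. They also share the frame of the ketene partner: C3 carries O8 and is joined to C7, and C7 is joined to the ketone carbon C6, whose oxygen is O10. Each left-hand side holds two separate molecules, this ketene partner and the aldehyde. Each right-hand side is one molecule with a six-membered ring. The ring runs C4, O10, C6, C7, C3, O5 and back to C4. Two bonds are new on the right, O10-C4 and C3-O5. Every pair of atoms bonded on the left is still bonded on the right. O10-C6, C7-C3 and C4-O5 each drop to a single bond, and C6-C7 rises to a double bond. These changes are the same in both members.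

The one group that differs is the one on C6: trifluoromethyl in the trifluoromethyl member, methyl in the methyl member. On the left it sits on the ketone carbon, which is bonded to O10 and C7. On the right it sits on the ring carbon between O10 and C7. On each side C6 is one of the atoms whose bonds change, and the group is attached directly to it.

In the solvent model no structure is relaxed again: reactants and products stand as optimised in the gas phase; the four reaction energies are electronic energies, computed at B3LYP-D3(BJ)/def2-SVP; one definition serves both members: right-hand side less left-hand side, taken between the separate, relaxed molecules of the two sides; which member has the lower, that is the more negative, reaction energy is said only for differences above 1.0 kcal/mol.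

The reaction energies in the gas phase are -31.5 kcal/mol (the trifluoromethyl member) and -33.5 kcal/mol (the methyl member); the methyl member's reaction energy is the lower of the two, by 2.0 kcal/mol.

Taken in a conductor-like polarizable continuum model of acetonitrile, the reaction energy is -28.6 kcal/mol in the trifluoromethyl member's case and -31.0 kcal/mol in the methyl member's; the methyl member's reaction energy is the lower of the two, by 2.4 kcal/mol.

Run the methyl member's reaction forwards and the trifluoromethyl member's backwards, on paper: the energy of that exchange is the methyl member's reaction energy less the trifluoromethyl member's.

As the medium changes, the trifluoromethyl member's reaction energy shifts by +2.9 kcal/mol, the methyl member's by +2.5 kcal/mol: the difference goes from -2.0 kcal/mol to -2.4 kcal/mol, a change of 0.4 kcal/mol.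

For this class the count runs over 824 pairs, which draw on 468 reactions: the median shift of a reaction energy is 1.7 kcal/mol in size, the median change of a difference 0.5 kcal/mol; eight in ten differences change by 1.1 kcal/mol or less; ranking is possible in the gas phase for 551 pairs: in the conductor-like model of acetonitrile the ranking comes out the same in 502, opposite in 1, too close to call in 48; this pair was itself counted.

For one more pair from the class, the difference in the gas phase serves as the estimate in the conductor-like model of acetonitrile, to within 1.1 kcal/mol eight times out of ten; of the 551 ranked pairs the ranking survives in 502; for a single reaction energy the median shift is 1.7 kcal/mol, two times the difference's 0.5 kcal/mol or more; whether the continuum model is right in itself, these counts do not say.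

In this pair the difference changes by 0.4 kcal/mol, within the rule's 1.1 kcal/mol; the methyl member stays the lower member, in the gas phase and in the conductor-like model of acetonitrile.

How often such an estimate holds was counted on some computed cases of the class; for further cases it may hold less often.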